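Which bonds change in the step `[H]/[N:5]=[N+:7](/[CH:1]=O)[CH-:6]C>>[H]/[N:5]=[N:7]\[CH:6](C)[CH:1]=O`, and what margin belongs on the barrier of a further step of its class? The bond C6-C1 forms and the bond C1-N7 breaks. In this step, as in every member of its class, a carbon-carbon bond forms and a carbon-nitrogen bond breaks; the members are steps that start from one molecule, all from a public data set and recomputed here. Of a structure only the changing bonds, and which of them have an atom in common, decide on membership; 10 non-hydrogen atoms is the largest member's size. The reactant is one molecule, neutral overall, with a formal positive charge on N7 and a formal negative charge on C6. N7 has three neighbours: N5 through a double bond, C1 and C6 through single bonds. N5 bears one hydrogen. C1 is the carbon of a formyl group, with its own hydrogen and a double bond to oxygen. C6 bears one hydrogen and a methyl group. In the transition state the three atoms C1, C6 and N7 form a ring, and N5, the fourth labelled atom, lies outside it. The product is a neutral molecule free of formal charges, and what is new in it is the formyl group on C6. C6 now carries four neighbours: the formyl carbon C1, the methyl group, one hydrogen and N7. N7 now has two neighbours, N5 and C6. Both barriers count from the minimum at the reactant end of the path, at B3LYP-D3(BJ)/def2-SVP in the gas phase, with geometries and harmonic frequencies of that level; in this class one molecule passes through the saddle point. At absolute zero the vibrations still hold energy, the zero-point energy; its change up to the saddle point corrects the electronic barrier. The electronic barrier of this step, 24.0 kcal/mol, becomes 22.8 kcal/mol with zero-point energy: the correction amounts to -1.2 kcal/mol. Four in five of 135 counted steps of the class show a correction from -2.8 kcal/mol to -1.0 kcal/mol, median -1.7 kcal/mol; this step's correction lies inside that range. The rule to carry over: electronic barrier less 1.7 kcal/mol gives the barrier with zero-point energy, within 1.1 kcal/mol for at least four in five counted steps. Tried on this step: 24.0 kcal/mol with 1.7 kcal/mol taken off comes to 22.3 kcal/mol; the calculation gives 22.8 kcal/mol: 0.5 kcal/mol off, inside the margin.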